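What could the forecaster see, and what could it not? It saw the structures, the bonds that change, the level and the medium, and it saw nothing that a calculation yields. The drawing is this: `CCC(=O)[N-:1][N+:2](C)=[CH2:5].FC(F)C[C:4]#[CH:8]>>CCC(=O)[N:1]1[N:2](C)[CH2:5][C:4](CC(F)F)=[CH:8]1`. The step drawn here, read from left to right, is a 1,3-dipolar cycloaddition of an azomethine imine to an alkyne. Partner A is `[CH2:5]=[N+:2](C)[N-:1]C(=O)CC`, which bears N1, N2 and C5, and partner B is `[CH:8]#[C:4]CC(F)F`, which bears C4 and C8. Read off the drawing, N1 carries the acyl group, N2 carries a methyl group and the methylene carbon C5, and C4 carries the difluoroethyl group, while C8 is the terminal alkyne carbon. Two bonds form, C5-C4 and N1-C8. C5-N2 drops to a single bond. C4-C8, drawn triple, stands double in the product. The product is a five-membered ring.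

How high should the barrier be? The forecaster reasoned that the carbonyl group on N1 would lower the top occupied orbital of the dipole. It expected a dipole of moderate reactivity. The forecaster judged that the difluoroethyl group would offer the alkyne no conjugation. It expected the link from C5 to the substituted alkyne carbon to be somewhat less favoured electronically. The cost of bringing two molecules together should come on top of that.

How long should the forming bonds be at the saddle point? The forecaster expected an asynchronous transition state. The forecaster mistakenly took C5 to carry the larger orbital coefficient and to be the better nucleophile; in an azomethine imine the nucleophilic end, with the larger HOMO coefficient, is the end nitrogen, N1. On the forecaster's premise, C5-C4 should be the shorter of the two forming bonds, with N1-C8 lagging it. Both should still stretch beyond their final ring values, yet the forecaster pictured the alkyne as already bent. The forecaster concluded that the transition state would be central.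

Now the calculation, and first the shape of the path: the path runs in one stage. Before any height can be judged, the terms must be fixed: here the level is PBE0-D3(BJ)/def2-TZVP//B3LYP-D3(BJ)/def2-SVP in the gas phase, energies are told in free energy (harmonic, 1 M) and a barrier is measured from the separated molecules, save where something else is named. Is the step worth taking at all? The balance between the two sides is a -51.8 kcal/mol reaction energy at PBE0-D3(BJ)/def2-TZVP//B3LYP-D3(BJ)/def2-SVP in the gas phase, in free energy (harmonic, 1 M), between the separate, relaxed molecules of the two sides.

What does the climb consist of? The 12.7 kcal/mol of electronic energy to distort partner A, the 9.5 kcal/mol of electronic energy to distort partner B and the electronic interaction energy of -15.3 kcal/mol between them add up to the barrier of 6.9 kcal/mol in electronic energy above the separated molecules at B3LYP-D3(BJ)/def2-SVP in the gas phase. Which pair of frontier orbitals stands closer? The gap from the HOMO of partner A to the LUMO of partner B at B3LYP-D3(BJ)/def2-SVP, 6.7 eV, is larger than the gap from the HOMO of partner B to the LUMO of partner A at B3LYP-D3(BJ)/def2-SVP, 6.1 eV. What does a surrounding medium do? Going from the gas phase to the SMD (solvation model based on density) continuum model of acetonitrile at B3LYP-D3(BJ)/def2-SVP, in electronic energy, raises the barrier, counted from the separated molecules, by 2.8 kcal/mol.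

How much of the height depends on the method? Level after level on the same structures (the saddle point and the minima on both sides, from B3LYP-D3(BJ)/def2-SVP), the barrier in free energy (harmonic, 1 M) above the separated molecules in the gas phase reads 19.5 kcal/mol at B3LYP-D3(BJ)/def2-SVP, 24.1 kcal/mol at M06-2X/6-311+G(d,p), 25.3 kcal/mol at ωB97M-V/def2-TZVP, 22.5 kcal/mol at ωB97X-D/def2-SVP and 22.5 kcal/mol at PBE0-D3(BJ)/def2-TZVP. The blind forecast of 26.0 kcal/mol for the barrier in free energy (harmonic, 1 M) above the separated molecules at PBE0-D3(BJ)/def2-TZVP//B3LYP-D3(BJ)/def2-SVP in the gas phase turned out 3.5 kcal/mol too high.

Next, the carbon-carbon bond that forms. The optimised structures show C5-C4 at 1.52 Å at the product end of the path and C5-C4 at 2.26 Å at the transition state. The forecast of 2.20 Å for C5-C4 turned out 0.06 Å too short, which counts as a hit.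

What of the new bond to nitrogen? Here the calculation has N1-C8 at 1.40 Å at the product end of the path and N1-C8 at 2.26 Å at the transition state. The forecast of 2.45 Å for N1-C8 turned out 0.19 Å too long.

How far has the reorganisation gone at the saddle point? The charges are IAO charges and the bond orders are of Wiberg's kind, in the IAO basis, at B3LYP-D3(BJ)/def2-SVP. Charge has moved across: partner A has given up 0.05 e of charge at the transition state, and partner B has taken up 0.05 e of charge at the transition state. The forming bonds stand with C5-C4 with a bond order of 0.29 at the transition state and N1-C8 with a bond order of 0.26. The bonds drawn as multiple stand with C5-N2 with a bond order of 1.45 and C4-C8 with a bond order of 2.54. As for progress, C5-C4 has made 28% of its change in bond order, and N1-C8 has made 23% of its change in bond order. The pair comes with a synchronicity of 0.90 at the transition state. Over both, the two forming bonds have made 26% of their change in bond order on average at the transition state. The blind forecast that the transition state would be central does not hold: the saddle point is early. For steps of this kind the more reliable ωB97M-V/def2-TZVP puts the reaction energy about 3 kcal/mol higher than PBE0-D3(BJ)/def2-TZVP does, which would make it about -49 kcal/mol in free energy for this step.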